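Look at the bonds to be made and broken in `[CH3:3][OH:6].C[C@H](c1ccc(Br)cc1)[CH:9]=[O:7]>>[CH2:3]=[O:6].C[C@H](c1ccc(Br)cc1)[CH2:9][OH:7]`: H3-C9 and H6-O7 have to form, and H3-C3 and O6-H6 have to break. As drawn, from left to right, this step is an uncatalysed transfer of two hydrogens from an alcohol to a carbonyl group.

Who are the two partners? On the left stands `[CH3:3][OH:6]`, methanol: one carbon, C3, carrying three hydrogens, and one oxygen, O6, carrying one hydrogen. You need two of those four hydrogens, H3 on C3 and H6 on O6. Beside it stands `C[C@@H]([CH:9]=[O:7])c1ccc(Br)cc1`, an aldehyde. Its carbonyl carbon is C9, its carbonyl oxygen is O7, and C9 carries one hydrogen of its own.

What sits on the reacting atoms and next to them? On the methanol side there is very little to list: C3 keeps two hydrogens that play no part, and O6 carries nothing beyond C3 and H6. The aldehyde side has more to look at. C9 is joined to a stereocentre, a carbon bearing a methyl group, a hydrogen and a benzene ring. That ring carries a bromine para to the stereocentre. None of the bonds of this carbon appears among the bonds that change, and it is drawn with the same configuration on both sides.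

Now follow each hydrogen. H3-C3 breaks and H3-C9 forms, so H3 moves from carbon to carbon. O6-H6 breaks and H6-O7 forms, so H6 moves from oxygen to oxygen.

And what becomes of the atoms they leave and reach? C3-O6 rises to a double bond, and methanol has become `[CH2:3]=[O:6]`, formaldehyde. C9-O7 drops to a single bond, and the aldehyde has become `C[C@@H]([CH2:9][OH:7])c1ccc(Br)cc1`, a primary alcohol. In that alcohol C9 carries the former H3 beside its own hydrogen, and O7 carries the former H6.

Count the groups on each side and you find one alcohol and one carbonyl group on the left, and one carbonyl group and one alcohol on the right. The two partners have traded roles. No carbon-carbon bond is made or broken anywhere in the step, and the bromine stays on its ring.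

Energies are electronic, at B3LYP-D3(BJ)/def2-SVP in the gas phase, counted from the complex of the two partners; how far a bond has come means the share made of its change in Wiberg bond order between the path's two ends. The step has a barrier of 30.0 kcal/mol and a reaction energy of +1.9 kcal/mol. The saddle point has H3-C9 at 1.34 Å (bond order 0.47), H6-O7 at 1.19 Å (bond order 0.44), H3-C3 at 1.36 Å (bond order 0.46) and O6-H6 at 1.19 Å (bond order 0.44). The 40 steps of its class, computed alike, have a median of 51% for how far the four forming and breaking bonds have come at the saddle point, and eight of ten lie between 47% and 54%; here it is 51% on the mean: this step lies inside that span. Of these steps the half with a reaction energy of +5.8 kcal/mol or under has its saddle points at a median of 50%, the other half at 53%: in this class the bonds have come less far at the saddle points of the less uphill steps; this step is of the less uphill half. Three classes computed alike, in the order of their median reaction energies, each with that median and with the median of how far the bonds have come at its saddle points: 39 steps of the kind a gas-phase shift of a hydrogen from oxygen to silicon within the Lewis adduct of a silylene with a single water or alcohol molecule, the second half of the insertion into the O-H bond: -55.9 kcal/mol, 60%; 371 steps of the kind a [2+2] cycloaddition of a ketene with a carbonyl compound to a beta-lactone: -30.4 kcal/mol, 34%; this step's own class, 40 steps: +5.8 kcal/mol, 51%. Within 4 points of the median of this step's class: there lie eight of ten or more of its steps, and so much a next step of the class has to allow for; less far the less uphill that next step is.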